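The bonds that have to be made and broken carry their atom labels in the reaction as drawn, `C/[N:6]=[C:3](\c1ccc(Cl)cc1)[O:8][c:7]1ccccc1>>C[N:6]([C:3](c1ccc(Cl)cc1)=[O:8])[c:7]1ccccc1`. As drawn, from left to right, this step is a Chapman rearrangement. C7-N6 forms and C7-O8 breaks: one bond is made and one is lost. The two remaining changes lie in the chain between those atoms, where O8-C3 rises to a double bond and C3-N6 drops to a single bond. The reactant is a neutral imidate, and the four labelled atoms form an open chain in it, running N6, C3, O8, C7, with N6 and C7 at the two ends. C3 stands at the centre of the imidate group and has three neighbours: N6 through a double bond, O8 through a single bond, and a ring carbon of a chlorophenyl group. The chlorine of that group stands para to the ring carbon bonded to C3, away from the labelled atoms. N6 carries a methyl group beside its double bond to C3, and it bears no hydrogen. O8 has two neighbours, C3 and C7. C7 is a ring carbon of an unsubstituted phenyl group, and O8 is its one substituent. In the reactant, C7 and N6 are linked only through C3 and O8. Reactant and product are isomers, and no hydrogen atom changes its place. The product is a tertiary amide: the new bond gives N6 three carbon neighbours, namely the methyl carbon, C3 and the phenyl carbon C7, while O8 is now a carbonyl oxygen bonded to C3 alone. Counted from the reactant at its lowest located minimum; in this class one molecule passes through the saddle point; all at B3LYP-D3(BJ)/def2-SVP, geometries and harmonic frequencies too, as an ideal gas at 298.15 K and 1 atm. The Gibbs free energy of activation is the electronic barrier plus the changes in zero-point energy and thermal enthalpy, plus the entropy term, which is minus the temperature times the change in entropy. A correction of -0.9 kcal/mol leads from 39.6 kcal/mol in electronic energy to 38.7 kcal/mol in free energy. Over 127 counted reactions of the class: a median of -1.0 kcal/mol, -1.7 kcal/mol to -0.5 kcal/mol for four in five; here it lies inside that range. What to try on a further reaction of the class: take off 1.0 kcal/mol, allow a margin of 0.7 kcal/mol; at least four cases in five stayed inside that. 39.6 kcal/mol less 1.0 kcal/mol leaves 38.6 kcal/mol; computed: 38.7 kcal/mol; the gap, 0.1 kcal/mol, lies inside the margin.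

How often such an estimate holds was counted on some computed cases of the class; for further cases it may hold less often.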